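Start at the reactant end of the path, with the lactone `C[Si](C)(C)C[C@@H:9]1[CH:4]=[CH:2][CH2:1][O:7][C:3]1=O` and every bond as drawn. The ring holds six atoms. Walk round it: C9 carries the trimethylsilylmethyl group and is joined to the carbonyl carbon C3; C3 is joined to the ring oxygen O7; O7 is joined to the methylene carbon C1; C1 is joined to C2; C2 is double-bonded to C4; and C4 is bonded back to C9. The reaction takes this ring apart into the diene `C=C/C=C\C[Si](C)(C)C` and carbon dioxide, `O=C=O`. For a chemist planning a route, that is the appeal of the drawing: one ring goes in, and an open chain and a small molecule come out.

Now the bookkeeping. C9-C3 breaks and C1-O7 breaks. Four more bonds change their order: C9-C4 rises to a double bond, C2-C1 rises to a double bond, O7-C3 rises to a double bond, and C4-C2 drops to a single bond. The trimethylsilylmethyl group takes no part in these changes and rides along on C9.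

That leaves several things open. How high is the top of the path, and where on the path does it lie? How many stages does the path have? And do the two breaking bonds go together, or one after the other?

For the numbers that come next, the level is B3LYP-D3(BJ)/def2-SVP in the gas phase and the energies are given in electronic energy, unless something else is named; a barrier is counted from the minimum at the reactant end of the path. The bond orders are of Wiberg's kind, in the IAO basis.

Watch the two ring bonds that must break as the path goes up. 25% into the stretch of the path in which the bonds change, the electronic energy at B3LYP-D3(BJ)/def2-SVP in the gas phase stands at 31.4 kcal/mol above the minimum at the reactant end of the path; C9-C3 is 1.58 Å long (bond order 0.87), C1-O7 is 1.90 Å long (0.68).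

Next comes the top of the path. The saddle point of this ring opening stands at a barrier of 42.4 kcal/mol in electronic energy above the minimum at the reactant end of the path at B3LYP-D3(BJ)/def2-SVP in the gas phase. The same saddle point has a barrier of 48.6 kcal/mol in electronic energy above the minimum at the reactant end of the path at ωB97M-V/def2-TZVP//B3LYP-D3(BJ)/def2-SVP in the gas phase.

Where does that saddle point sit? The transition state lies at 50% of the stretch of the path in which the bonds change, and judged by how far the bond changes have come, the transition state is central. And how many stages are there? The path runs in one stage.

Now set the two breaking bonds against each other. Which of C9-C3 and C1-O7 goes first? Along the path C1-O7 changes before C9-C3. Where do the two stand at the saddle point? C1-O7 is further along than C9-C3 at the transition state. And at what place on the path does each reach its midpoint? C1-O7 is half changed at 40% of the stretch of the path in which the bonds change, and C9-C3 is half changed at 58% of that stretch.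

Past the top, the ring is coming apart into the diene and carbon dioxide, and the same two bonds are the ones to look at once more. 96% into the stretch of the path in which the bonds change, the electronic energy at B3LYP-D3(BJ)/def2-SVP in the gas phase stands at 19.0 kcal/mol above the minimum at the reactant end of the path; C9-C3 is 2.33 Å long (bond order 0.09), C1-O7 is 2.44 Å long (0.03).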